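Of the four bonds that change in this step, which pair moves first? Here is what stands on the board: `O=[N+]([O-])c1cccc(=[S:8])[nH:3]1.[OH2:9]>>O=[N+]([O-])c1cccc([SH:8])[n:3]1.[OH2:9]`. The step drawn here, read from left to right, is a tautomerisation by a 1,3-proton shift over one relay molecule. Partner A is `O=[N+]([O-])c1cccc(=[S:8])[nH:3]1`, which bears N3, H3 and S8, and partner B is `[OH2:9]`, which bears H9 and O9.

Let us read the left side slowly. The ring has six atoms, five carbons and one nitrogen. N3 carries H3. The ring carbon on one side of N3 carries S8 through a double bond, and the ring carbon on the other side of N3 carries the nitro group. On the right side, N3 has no hydrogen and S8 carries one. The water on the left holds H9 and the water on the right holds H3, so O9 has traded one hydrogen for the other. Two bonds have to break, H3-N3 and O9-H9, and two have to form, H3-O9 and S8-H9. Does O9 take up H3 while it still holds H9, or does it hand over H9 ahead of that? Does the path pause at an intermediate?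

We begin with the lengths. The two bonds that have to break start from H3-N3 at 1.05 Å at the reactant end of the path and O9-H9 at 0.98 Å. At the saddle point, the optimised structure has 1.04 Å for H3-O9 and 1.73 Å for S8-H9 and 1.64 Å for H3-N3 and 1.16 Å for O9-H9 at the transition state. For the new bonds, the path finishes with H3-O9 at 0.98 Å at the product end of the path and S8-H9 at 1.36 Å.

Now we want a measure of progress for each bond. Bond orders are Wiberg bond orders in the IAO basis and charges are IAO charges, at B3LYP-D3(BJ)/ma-def2-SVP (with p functions on hydrogen). On the side of H3, H3-N3 has made 82% of its change in bond order at the transition state, and H3-O9 has made 80% of its change in bond order. On the side of H9, S8-H9 has made 41% of its change in bond order, and O9-H9 has made 41% of its change in bond order.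

So which pair moves first? Along the path H3-O9 and H3-N3 change together, and along the path S8-H9 and O9-H9 change together. Along the path H3-N3 changes before S8-H9, and along the path H3-O9 changes before O9-H9. Is there a stop on the way? The path has a single stage. Where between reactant and product does the saddle point lie? On average the four forming and breaking bonds stand at 61% of their change in bond order at the transition state, and the transition state is late.

What moves in the motion across the saddle point? The structure carries a single imaginary frequency of 667i cm-1. Of the stretching of the four forming and breaking bonds in the imaginary mode, S8-H9 makes up 53%. Of the stretching of the four forming and breaking bonds in the imaginary mode, O9-H9 makes up 39%.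

Does charge gather on the ring nitrogen as H3 goes? We set N3 with a charge of -0.18 e at the reactant end of the path beside N3 with a charge of -0.27 e at the transition state. For the oxygen of the relay, we set O9 with a charge of -0.72 e at the reactant end of the path beside O9 with a charge of -0.55 e at the transition state.

Now the energies. What follows is electronic energy at M06-2X/def2-TZVP on geometries from B3LYP-D3(BJ)/ma-def2-SVP (with p functions on hydrogen) in a conductor-like polarizable continuum model of water wherever nothing else is named, with each barrier counted from the separated molecules; the geometries were optimised in that medium too. What does it cost to bend each partner into shape? The electronic distortion energy of partner A at B3LYP-D3(BJ)/ma-def2-SVP (with p functions on hydrogen) in a conductor-like polarizable continuum model of water, 64.5 kcal/mol, is larger than that of partner B, 14.9 kcal/mol. Set beside those costs is an electronic interaction energy of -74.3 kcal/mol between the two distorted partners at the transition state at B3LYP-D3(BJ)/ma-def2-SVP (with p functions on hydrogen) in a conductor-like polarizable continuum model of water.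

How high is the pass, then? The calculation gives a barrier of 4.9 kcal/mol above the separated molecules, in electronic energy at M06-2X/def2-TZVP//B3LYP-D3(BJ)/ma-def2-SVP (with p functions on hydrogen) in a conductor-like polarizable continuum model of water. And where does the step end? It closes with a reaction energy between the separate, relaxed molecules of the two sides, in electronic energy at M06-2X/def2-TZVP//B3LYP-D3(BJ)/ma-def2-SVP (with p functions on hydrogen) in a conductor-like polarizable continuum model of water that comes to 0.0 kcal/mol.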